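Look at what is drawn, and begin with the ethyl member: `CC[CH2:9][S:3][S@:8](C(C)(C)C)=[O:6]`. Read along the chain. C9 carries the ethyl group and H9, and it is bonded to S3. S3 is bonded to S8, and S8 carries a tert-butyl group and O6. Now take the whole reaction: `CC[CH2:9][S:3][S@:8](C(C)(C)C)=[O:6]>>CC[CH:9]=[S:3].CC(C)(C)[S:8][OH:6]`. What has to happen? H9 moves over to O6: the H9-O6 bond forms, H9-C9 breaks, and S3-S8 breaks in the same step. C9-S3 rises to a double bond, and S8-O6 drops to a single bond. One molecule becomes two. Trace the reacting atoms, C9, S3, S8, O6 and H9, and you have a ring of five atoms at the transition state.

Now the second member: `CC(C)(C)[S@:8](=[O:6])[S:3][CH2:9]c1cc(F)cc(F)c1`. What is changed? The ethyl group on C9 gives way to a 3,5-difluorophenyl group. Where does the change sit? Right on a reacting atom: C9 is the atom that gives up H9. The tert-butyl group on S8 is the same in both.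

That leaves you with open questions. What does this one swap do to the barrier? What happens at the transition state, bond by bond? Which atoms show it in their charge?

Let us fix the terms for energies: unless something else is named, an energy here is an electronic energy at ωB97M-V/def2-TZVP on geometries from B3LYP-D3(BJ)/def2-SVP in the gas phase and a barrier is counted from the reactant at its lowest located minimum. In the calculation, going from the 3,5-difluorophenyl member to the ethyl member raises the barrier in electronic energy above the reactant at its lowest located minimum at ωB97M-V/def2-TZVP//B3LYP-D3(BJ)/def2-SVP in the gas phase by 3.8 kcal/mol, from 23.9 kcal/mol to 27.7 kcal/mol.

Now you can look inside each transition state. For what comes next, the charges are IAO charges and the bond orders are of Wiberg's kind, in the IAO basis, at B3LYP-D3(BJ)/def2-SVP. The group sits on C9. The bonds to ask about next are therefore the two that H9 shares out, H9-C9 and H9-O6. How do they stand in each member? At the transition state of the ethyl member, H9-C9 and H9-O6 are about equally far along, and H9-C9 and H9-O6 are about equally far along at the transition state of the 3,5-difluorophenyl member. And where does each saddle point stand on its path? The transition state is central in both members. Across the other measures at that point, the computed picture is this pair: the two members are about the same in the mean share of their change in bond order that the three forming and breaking bonds have made, the charge on H9, the charge on C9, the charge on S3, the charge on O6 and the synchronicity, all at the transition state.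

As for where each step ends, the reaction energy in electronic energy between the separate, relaxed molecules of the two sides at ωB97M-V/def2-TZVP//B3LYP-D3(BJ)/def2-SVP in the gas phase for the ethyl member, 20.8 kcal/mol, is higher than that for the 3,5-difluorophenyl member, 19.6 kcal/mol. And the barriers at the level used for the geometries? The barrier in electronic energy above the reactant at its lowest located minimum at B3LYP-D3(BJ)/def2-SVP in the gas phase for the 3,5-difluorophenyl member, 14.5 kcal/mol, is lower than that for the ethyl member, 17.6 kcal/mol.

One reacting atom remains: S8, on the other side of S3-S8 from C9. What charge does it carry? In the optimised structures, the charge on S8 at the transition state of the ethyl member, 0.62 e, is more negative than that at the transition state of the 3,5-difluorophenyl member, 0.67 e. Does the charge on S8 go along with the barrier here?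

In this pair the lower barrier in electronic energy above the reactant at its lowest located minimum at ωB97M-V/def2-TZVP//B3LYP-D3(BJ)/def2-SVP in the gas phase goes with the more positive charge on S8 at the transition state.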